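The step on the page: `[C@H:4](n1cncc1)(c1ccc(cc1)Cl)c1ccn(-c2ccc(F)cc2)c1.C1(=O)[N:6](C(c2ccccc12)=O)[O:1]>>c1(cn(cc1)-c1ccc(cc1)F)[C:4](n1ccnc1)c1ccc(Cl)cc1.c1cccc2C(=O)[N:6]([OH:1])C(c21)=O`. The forecaster thought the C4-H4 bond of the substrate unusually weak, weaker than an ordinary benzylic bond. It reasoned that the unpaired electron left on C4 could spread into the chlorophenyl, pyrrole and imidazole rings, and it thought the lone pair of the imidazole nitrogen would add some further help. The forecaster was given the structures, the changing bonds, the method and what was asked, and no number.

The forecaster judged the oxygen-hydrogen bond of the hydroxy imide to be fairly strong, so the step should be clearly exothermic. It expected polar charge transfer to bring the barrier down further, since it pictured the oxyl as electrophilic and the substrate as electron rich. The three rings could not all lie flat with C4 at once, so only part of the spreading should be felt at the saddle point. The forecaster concluded that the free-energy barrier should stay close to the electronic one. It argued that an exothermic step should have a transition state early to nearly symmetric. The forming H4-O1 bond should then be a little longer than the stretched C4-H4 bond.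

The reaction is a hydrogen atom transfer to the phthalimide N-oxyl radical. As drawn, the C4-H4 bond breaks and the H4-O1 bond forms. In the products C4 carries the unpaired electron and O1 carries the former H4.

For the energies, the scale is gas-phase free energy (Grimme's treatment of low modes, 298 K, 1 atm), from the partners' complex. The neural network potential OrbMol v2 gave the structures and energies. The potential was fitted to ωB97M-V/def2-TZVPD. A small network trained on related steps at the potential's target DFT level corrected the electronic energies. Across the step the computation yields an energy change of -5.0 kcal/mol from start to end of the path, where the products lie together as one complex. The substrate and the phthalimide oxyl face an activation barrier of 12.9 kcal/mol. The blind forecast of 8.5 kcal/mol for the barrier ended up 4.4 kcal/mol too low. The start is one located arrangement of the partners, in one conformer, which need not be the lowest.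

Now the geometry. The oxyl's own N6-O1 bond shows N6-O1 measuring 1.25 Å at the start of the path, an N6-O1 distance of 1.31 Å in the transition structure and an N6-O1 distance of 1.36 Å at the path's product end. The carbon side shows C4-H4 at 1.09 Å at the path's reactant end and a C4-H4 distance of 1.27 Å in the transition state. The guess of 1.25 Å for C4-H4 lay 0.02 Å too short. For the bond to oxygen, the optimised structures have H4-O1 measuring 0.97 Å at the product end and an H4-O1 distance of 1.29 Å at the transition state. The forecast of 1.29 Å for H4-O1 was right to the printed digit. The correction enters the electronic energy only, and the thermal terms are the potential's own.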